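The step is `CS[c:3]1o[cH:4][cH:8][cH:1]1.FC(F)C[CH:6]=[O:7]>>CS[C@@:3]12O[C@@H:4]([CH:8]=[CH:1]1)[C@@H:6](CC(F)F)[O:7]2`. C3 of the furan ring carries the methylthio group and stands next to the ring oxygen. C4, on the other side of that oxygen, carries a hydrogen. C1 and C8, the two remaining ring carbons, each carry a hydrogen and link C3 to C4 along the other edge of the ring. In the aldehyde, C6 carries a hydrogen and a methylene group that leads on to the difluoromethyl end, and O7 is the carbonyl oxygen. Two bonds form, C4-C6 and C3-O7. In the bicyclic product the ring oxygen bridges C3 and C4, and C3 holds the sulfur, two oxygens and C1. The step drawn here, read from left to right, is a hetero-Diels-Alder reaction of a diene with a heterodienophile. As drawn, C6-O7 drops to a single bond, C1-C3 and C4-C8 each drop to a single bond, and C8-C1 rises to a double bond.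

The saddle point and the minima on both sides were optimised at B3LYP-D3(BJ)/def2-SVP, and every other level named here is a single point on those structures. At the saddle point the reacting atoms form a ring of six atoms, and the transition state is endo. How high is the barrier, and on which side of zero does the reaction energy lie? How far does each number differ from level to level? Unless something else is named, barriers are counted from the separated molecules and given in electronic energy, in the gas phase, at B3LYP-D3(BJ)/def2-SVP. The starting value in the calculation is a barrier of 16.0 kcal/mol at B3LYP-D3(BJ)/def2-SVP in the gas phase, in electronic energy, above the separated molecules. For the step as a whole it has a reaction energy of 3.0 kcal/mol at B3LYP-D3(BJ)/def2-SVP in the gas phase, in electronic energy, between the separate, relaxed molecules of the two sides.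

What does another functional on the same basis set give? The calculation arrives at a barrier of 12.7 kcal/mol at PBE0-D3(BJ)/def2-SVP//B3LYP-D3(BJ)/def2-SVP in the gas phase, in electronic energy, above the separated molecules. The step as a whole then comes to a reaction energy of -4.6 kcal/mol at PBE0-D3(BJ)/def2-SVP//B3LYP-D3(BJ)/def2-SVP in the gas phase, in electronic energy, between the separate, relaxed molecules of the two sides. From B3LYP-D3(BJ)/def2-SVP to PBE0-D3(BJ)/def2-SVP//B3LYP-D3(BJ)/def2-SVP the barrier, counted from the separated molecules, falls by 3.3 kcal/mol; both barriers are in electronic energy in the gas phase.

A third functional on that basis set is next in line, with a barrier of 18.2 kcal/mol at ωB97X-D/def2-SVP//B3LYP-D3(BJ)/def2-SVP in the gas phase, in electronic energy, above the separated molecules. Its value for the step as a whole is a reaction energy of -0.9 kcal/mol at ωB97X-D/def2-SVP//B3LYP-D3(BJ)/def2-SVP in the gas phase, in electronic energy, between the separate, relaxed molecules of the two sides. From B3LYP-D3(BJ)/def2-SVP to ωB97X-D/def2-SVP//B3LYP-D3(BJ)/def2-SVP the barrier, counted from the separated molecules, rises by 2.2 kcal/mol; both barriers are in electronic energy in the gas phase.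

What remains is a level that differs in basis set as well as in functional. Its single point yields a barrier of 17.0 kcal/mol at M06-2X/6-31G(d)//B3LYP-D3(BJ)/def2-SVP in the gas phase, in electronic energy, above the separated molecules. For the step as a whole it yields a reaction energy of -4.3 kcal/mol at M06-2X/6-31G(d)//B3LYP-D3(BJ)/def2-SVP in the gas phase, in electronic energy, between the separate, relaxed molecules of the two sides. From B3LYP-D3(BJ)/def2-SVP to M06-2X/6-31G(d)//B3LYP-D3(BJ)/def2-SVP the barrier, counted from the separated molecules, moves by 1.0 kcal/mol: the two values count as about the same; both barriers are in electronic energy in the gas phase.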